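Start with the groups on and next to the reacting atoms in the reaction as drawn: `C=[C:6]1[O:5][C:3](=O)[C@:1]1(C)c1ccncc1>>C=[C:6]=[O:5].C[C:1](c1ccncc1)=[C:3]=O`. As drawn, from left to right, this step is a [2+2] cycloreversion of a 4-alkylidene beta-lactone to two ketenes.

The reactant is one molecule built on a four-membered ring of three carbons and one oxygen. The ring runs C1, C3, O5, C6 and back to C1. C1 carries no hydrogen. Outside the ring it bears a methyl group and a pyridine ring, attached through the carbon opposite the pyridine nitrogen, and it is the stereocentre of the molecule. C3 is a carbonyl carbon, with a doubly bonded oxygen outside the ring and single bonds to C1 and O5. O5 is the ring oxygen, singly bonded to C3 and C6. C6 carries a methylene end through a carbon-carbon double bond.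

Two bonds break in this step: C1-C6 and C3-O5, which lie on opposite sides of the ring. C1-C3 rises to a double bond, and O5-C6 rises to a double bond. The ring opens into two molecules. One is the unsubstituted ketene `C=[C:6]=[O:5]`, in which C6 bears double bonds to O5 and to the methylene carbon. The other is `C[C:1](=[C:3]=O)c1ccncc1`, in which C3 bears double bonds to C1 and to its own oxygen, while C1 keeps the methyl group and the pyridine ring and is no longer a stereocentre.

Barriers from the reactant at its lowest located minimum, in electronic energy, in the gas phase, on geometries optimised at B3LYP-D3(BJ)/def2-SVP. This step's barrier is 48.8 kcal/mol at M06-2X/def2-TZVP and 49.7 kcal/mol at ωB97M-V/def2-TZVP: it moves by +0.9 kcal/mol. The 55 steps of its class computed alike show +0.5 kcal/mol in the median for that change, eight of ten between +0.1 kcal/mol and +1.0 kcal/mol: this step lies inside that span. Between M06-2X/def2-TZVP and ωB97M-V/def2-TZVP the class's median move is small, +0.5 kcal/mol: on a next step of this class computed alike it is the allowance that counts: 0.5 kcal/mol around the barrier at M06-2X/def2-TZVP with the median added, as in eight of ten or more of these steps. For this step the sum is 49.3 kcal/mol and the barrier at ωB97M-V/def2-TZVP 49.7 kcal/mol: 0.4 kcal/mol apart, within the allowance; taken as it is, the barrier at M06-2X/def2-TZVP misses that at ωB97M-V/def2-TZVP by 0.9 kcal/mol; this step is one of the 55 steps counted.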